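`COC(C[C@@:8]1([F:6])[N:1]=[N:3]1)OC`

Take the molecule as drawn. C8 carries a fluorine atom and a methylene group, and that methylene group leads on to a carbon bearing two methoxy groups. C8 is also bonded to both N1 and N3, and those two nitrogens are joined to each other by a double bond. The ring has three atoms. Here is the step, read from left to right: `COC(C[C@@:8]1([F:6])[N:1]=[N:3]1)OC>>COC(C[C:8][F:6])OC.[N:1]#[N:3]`.

The step drawn here, read from left to right, is a loss of dinitrogen from a diazirine to a carbene.

What has to change? C8-N1 and C8-N3 both break, and the two nitrogens leave as one molecule. N1-N3 is drawn double on the left and triple on the right. C8 keeps its fluorine atom and its methylene group, and the bonds to the two methoxy groups are drawn alike on both sides.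

Two questions are open now. How high is the saddle point between these structures? And when somebody quotes you "the barrier", which number do they mean?

Let us fix the ground: the level is ωB97M-V/def2-TZVP//B3LYP-D3(BJ)/def2-SVP in the gas phase and the energies are given in electronic energy, unless something else is named; a barrier is counted from the reactant at its lowest located minimum. Your starting figure is a 38.0 kcal/mol barrier at ωB97M-V/def2-TZVP//B3LYP-D3(BJ)/def2-SVP in the gas phase, in electronic energy, above the reactant at its lowest located minimum.

What happens once zero-point vibrations enter? The climb comes out as a 35.6 kcal/mol barrier at ωB97M-V/def2-TZVP//B3LYP-D3(BJ)/def2-SVP in the gas phase, in electronic energy with zero-point energy, above the reactant at its lowest located minimum.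

And the enthalpy? Here you read a 35.8 kcal/mol barrier at ωB97M-V/def2-TZVP//B3LYP-D3(BJ)/def2-SVP in the gas phase, in enthalpy, above the reactant at its lowest located minimum.

What about free energy? Your figure is now a 35.4 kcal/mol barrier at ωB97M-V/def2-TZVP//B3LYP-D3(BJ)/def2-SVP in the gas phase, in free energy (harmonic, 1 atm), above the reactant at its lowest located minimum.

Does the treatment of low modes move it? The calculation arrives at a 35.4 kcal/mol barrier at ωB97M-V/def2-TZVP//B3LYP-D3(BJ)/def2-SVP in the gas phase, in free energy (low modes after Grimme, 1 atm), above the reactant at its lowest located minimum.

One choice remains. The standard state is the reference pressure or concentration assigned to each species when its free energy is counted. With the harmonic modes, you get a 35.4 kcal/mol barrier at ωB97M-V/def2-TZVP//B3LYP-D3(BJ)/def2-SVP in the gas phase, in free energy (harmonic, 1 M), above the reactant at its lowest located minimum. With the Grimme treatment, you get a 35.4 kcal/mol barrier at ωB97M-V/def2-TZVP//B3LYP-D3(BJ)/def2-SVP in the gas phase, in free energy (low modes after Grimme, 1 M), above the reactant at its lowest located minimum.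

Where does the step lead?

The step has a reaction energy of 11.9 kcal/mol at B3LYP-D3(BJ)/def2-SVP in the gas phase, in electronic energy, between the minima at the two ends of the path.

It also has a reaction energy of 6.9 kcal/mol at ωB97M-V/def2-TZVP//B3LYP-D3(BJ)/def2-SVP in the gas phase, in electronic energy, between the minima at the two ends of the path.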